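In `C1CC([C:1]([CH:5]=[C:6]=[O:2])=[O:10])C1` the carbonyl carbon C1 carries a cyclobutyl ring and the oxygen O10, and C5 links it to the ketene carbon C6, which bears O2. In `C[C:9](C(F)(F)F)=[O:8]` the carbonyl carbon C9 carries a methyl group, a trifluoromethyl group and the oxygen O8. The step as drawn is `C1CC([C:1]([CH:5]=[C:6]=[O:2])=[O:10])C1.C[C:9](C(F)(F)F)=[O:8]>>C[C@:9]1(C(F)(F)F)[O:10][C:1](C2CCC2)=[CH:5][C:6](=[O:2])[O:8]1`. As drawn, from left to right, this step is a [4+2] cycloaddition of an alpha-oxoketene with a carbonyl compound to a 1,3-dioxin-4-one. Two bonds form, O10-C9 and C6-O8. The product `C[C@@:9]1(C(F)(F)F)[O:8][C:6](=[O:2])[CH:5]=[C:1](C2CCC2)[O:10]1` holds a six-membered ring. As drawn, C1-C5 rises to a double bond. C5-C6, O10-C1 and C9-O8 each drop to a single bond.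

The forecaster reasoned that C6 would be strongly electrophilic and that the lone pair of O8 could attack it. It reasoned that the trifluoromethyl group would make C9 unusually electrophilic, so that attack by O10 should be easy. For the overall energy, the forecaster judged that turning a ketene into an ester should be strongly favourable. Trifluoromethyl ketones should gain particularly from becoming tetrahedral with two oxygens attached. The forecaster concluded that the step should run clearly downhill.

The level is ωB97M-V/def2-TZVP//B3LYP-D3(BJ)/def2-SVP in the gas phase and the energies are given in electronic energy, unless something else is named; a barrier is counted from the separated molecules. The calculation finds a 1.1 kcal/mol barrier in electronic energy above the separated molecules at ωB97M-V/def2-TZVP//B3LYP-D3(BJ)/def2-SVP in the gas phase. The blind forecast of 14.0 kcal/mol for the barrier in electronic energy above the separated molecules at ωB97M-V/def2-TZVP//B3LYP-D3(BJ)/def2-SVP in the gas phase came out 12.9 kcal/mol too high. From a second starting point, the same saddle point carries an 8.5 kcal/mol barrier in electronic energy above the complex of the two partners at ωB97M-V/def2-TZVP//B3LYP-D3(BJ)/def2-SVP in the gas phase.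

The other kinds of energy now come in turn, all for this one saddle point. The next entry is a 2.9 kcal/mol barrier in electronic energy with zero-point energy above the separated molecules at ωB97M-V/def2-TZVP//B3LYP-D3(BJ)/def2-SVP in the gas phase. Then comes a 2.1 kcal/mol barrier in enthalpy above the separated molecules at ωB97M-V/def2-TZVP//B3LYP-D3(BJ)/def2-SVP in the gas phase. The free energy brings a 17.1 kcal/mol barrier in free energy (harmonic, 1 atm) above the separated molecules at ωB97M-V/def2-TZVP//B3LYP-D3(BJ)/def2-SVP in the gas phase. The treatment of low modes after Grimme gives each vibration an entropy between that of a harmonic oscillator and that of a free rotor, closer to the rotor the softer the vibration, while zero-point energy and enthalpy stay harmonic. That treatment gives a 17.6 kcal/mol barrier in free energy (low modes after Grimme, 1 atm) above the separated molecules at ωB97M-V/def2-TZVP//B3LYP-D3(BJ)/def2-SVP in the gas phase. A change of standard state gives a 15.2 kcal/mol barrier in free energy (harmonic, 1 M) above the separated molecules at ωB97M-V/def2-TZVP//B3LYP-D3(BJ)/def2-SVP in the gas phase. The same change, applied to the Grimme treatment, gives a 15.7 kcal/mol barrier in free energy (low modes after Grimme, 1 M) above the separated molecules at ωB97M-V/def2-TZVP//B3LYP-D3(BJ)/def2-SVP in the gas phase.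

The path ends in the product. The calculation reaches a reaction energy in electronic energy between the minima at the two ends of the path at ωB97M-V/def2-TZVP//B3LYP-D3(BJ)/def2-SVP in the gas phase that comes to -24.4 kcal/mol. The same minima have a reaction energy in electronic energy between the minima at the two ends of the path at B3LYP-D3(BJ)/def2-SVP in the gas phase that comes to -23.8 kcal/mol. The step also has a reaction energy in electronic energy between the separate, relaxed molecules of the two sides at ωB97M-V/def2-TZVP//B3LYP-D3(BJ)/def2-SVP in the gas phase that comes to -31.8 kcal/mol. The blind forecast of -23.0 kcal/mol for the reaction energy in electronic energy between the separate, relaxed molecules of the two sides at ωB97M-V/def2-TZVP//B3LYP-D3(BJ)/def2-SVP in the gas phase came out 8.8 kcal/mol too high.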